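Two bonds have to be made in `Brc1ccc([C:8]#[N+:4][S-:9])cc1.CC(C)(C)[C:6]#[CH:2]>>CC(C)(C)[c:6]1[c:8](-c2ccc(Br)cc2)[n:4][s:9][cH:2]1`: C8-C6 and S9-C2. Nothing has to be broken outright. In the first reactant, C8 carries the bromophenyl ring and is triply bonded to N4, and N4 is bonded to S9. C8 and S9 are therefore the two ends of a three-atom chain. In the alkyne, C2 bears the hydrogen and C6 the tert-butyl group. Joining the ends of the chain to the ends of the alkyne gives a five-membered ring, with the atoms in the sequence C6, C8, N4, S9, C2. C8-N4 and C6-C2, both drawn triple on the left, are drawn as ring bonds on the right. As drawn, from left to right, this step is a 1,3-dipolar cycloaddition of a nitrile sulfide to an alkyne.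

Two questions are open. How high does the saddle point lie above the separated molecules, and what energy separates the two sides of the step? A third comes with them: how far do these numbers differ from one level of theory to another? The saddle point and the minima on both sides were optimised at B3LYP-D3(BJ)/def2-SVP, and every other level named below is a single point on those geometries. Energies are given in electronic energy at B3LYP-D3(BJ)/def2-SVP in the gas phase, unless something else is named, and a barrier is counted from the separated molecules.

On the geometry's own level, the step has a 12.3 kcal/mol barrier in electronic energy above the separated molecules at B3LYP-D3(BJ)/def2-SVP in the gas phase. Reactants and product are separated by a -73.9 kcal/mol reaction energy in electronic energy between the separate, relaxed molecules of the two sides at B3LYP-D3(BJ)/def2-SVP in the gas phase.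

The next level keeps the name of the functional and changes the basis set. The calculation there yields a 14.5 kcal/mol barrier in electronic energy above the separated molecules at B3LYP-D3(BJ)/def2-TZVP//B3LYP-D3(BJ)/def2-SVP in the gas phase. Between the two sides lies a -71.2 kcal/mol reaction energy in electronic energy between the separate, relaxed molecules of the two sides at B3LYP-D3(BJ)/def2-TZVP//B3LYP-D3(BJ)/def2-SVP in the gas phase. Set against B3LYP-D3(BJ)/def2-SVP, B3LYP-D3(BJ)/def2-TZVP//B3LYP-D3(BJ)/def2-SVP raises the barrier, counted from the separated molecules, by 2.3 kcal/mol, both in electronic energy in the gas phase.

A second functional comes in two basis sets, and the pairing with the basis set of the geometry stands first. The saddle point here carries a 15.3 kcal/mol barrier in electronic energy above the separated molecules at ωB97X-D/def2-SVP//B3LYP-D3(BJ)/def2-SVP in the gas phase. The two sides are separated by a -82.1 kcal/mol reaction energy in electronic energy between the separate, relaxed molecules of the two sides at ωB97X-D/def2-SVP//B3LYP-D3(BJ)/def2-SVP in the gas phase. Set against B3LYP-D3(BJ)/def2-SVP, ωB97X-D/def2-SVP//B3LYP-D3(BJ)/def2-SVP raises the barrier, counted from the separated molecules, by 3.0 kcal/mol, both in electronic energy in the gas phase.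

The other basis set for this functional brings a 17.5 kcal/mol barrier in electronic energy above the separated molecules at ωB97X-D/def2-TZVP//B3LYP-D3(BJ)/def2-SVP in the gas phase. For reactants and product the figure is a -80.1 kcal/mol reaction energy in electronic energy between the separate, relaxed molecules of the two sides at ωB97X-D/def2-TZVP//B3LYP-D3(BJ)/def2-SVP in the gas phase. Set against B3LYP-D3(BJ)/def2-SVP, ωB97X-D/def2-TZVP//B3LYP-D3(BJ)/def2-SVP raises the barrier, counted from the separated molecules, by 5.2 kcal/mol, both in electronic energy in the gas phase.

A third functional, in one basis set, assigns the step a 15.7 kcal/mol barrier in electronic energy above the separated molecules at ωB97M-V/def2-TZVP//B3LYP-D3(BJ)/def2-SVP in the gas phase. The two sides stand apart by a -81.9 kcal/mol reaction energy in electronic energy between the separate, relaxed molecules of the two sides at ωB97M-V/def2-TZVP//B3LYP-D3(BJ)/def2-SVP in the gas phase. Set against B3LYP-D3(BJ)/def2-SVP, ωB97M-V/def2-TZVP//B3LYP-D3(BJ)/def2-SVP raises the barrier, counted from the separated molecules, by 3.4 kcal/mol, both in electronic energy in the gas phase.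

The last functional, again in one basis set, assigns the same saddle point an 18.6 kcal/mol barrier in electronic energy above the separated molecules at M06-2X/def2-TZVP//B3LYP-D3(BJ)/def2-SVP in the gas phase. Its figure for the two sides is a -74.0 kcal/mol reaction energy in electronic energy between the separate, relaxed molecules of the two sides at M06-2X/def2-TZVP//B3LYP-D3(BJ)/def2-SVP in the gas phase. Set against B3LYP-D3(BJ)/def2-SVP, M06-2X/def2-TZVP//B3LYP-D3(BJ)/def2-SVP raises the barrier, counted from the separated molecules, by 6.3 kcal/mol, both in electronic energy in the gas phase.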